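In `Cl[C:3]#[N+:2][O-:5].CS(=O)(=O)[C:7]#[N:4]>>CS(=O)(=O)[c:7]1[o:5][n:2][c:3](Cl)[n:4]1` the bonds to be made are C3-N4 and O5-C7, two new bonds between the two molecules, and no bond breaks as drawn. As drawn, from left to right, this step is a 1,3-dipolar cycloaddition of a nitrile oxide to a nitrile.

What is the molecule on the left of the plus sign? It is the nitrile oxide, a chain of four atoms. Chlorine stands on C3, C3 is joined to N2 by a triple bond, and N2 is joined to O5. N2 carries a formal positive charge and O5 a formal negative charge, and the molecule as a whole is neutral.

What is its partner? It is the nitrile. C7 is joined to N4 by a triple bond, and the other substituent on C7 is a methylsulfonyl group, whose sulfur bears two doubly bonded oxygens and a methyl group. N4 has no other neighbour and no formal charge as drawn.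

Which atom bonds to which? C3 bonds to N4, and O5 bonds to C7. The carbon that bears chlorine thus takes the nitrogen of the nitrile, and the oxygen takes the carbon that bears the sulfonyl group.

What becomes of the bonds already there? C3-N2 and N4-C7 are triple bonds on the left of the arrow and ring bonds on the right. N2-O5 joins the same two atoms on both sides.

What is new in the product? It holds a five-membered ring of O5, N2, C3, N4 and C7. Chlorine remains on C3 and the methylsulfonyl group on C7, and the formal charges on N2 and O5 are gone.

The geometries come from B3LYP-D3(BJ)/def2-SVP; the barriers, electronic energies in the gas phase, count from the separated molecules. This step's barrier reads 2.7 kcal/mol at B3LYP-D3(BJ)/def2-SVP and 5.5 kcal/mol at B3LYP-D3(BJ)/def2-TZVP, a move by +2.8 kcal/mol. For that change the class's median is +2.6 kcal/mol over 56 steps computed alike; eight of ten lie between +1.9 kcal/mol and +3.4 kcal/mol; this step lies inside that span. Add the class's median to a barrier at B3LYP-D3(BJ)/def2-SVP: in eight of ten or more of these steps the sum lay within 0.8 kcal/mol of the barrier at B3LYP-D3(BJ)/def2-TZVP; on a next step of the class allow for as much. For this step the sum is 5.3 kcal/mol and the barrier at B3LYP-D3(BJ)/def2-TZVP 5.5 kcal/mol: 0.2 kcal/mol apart, within the allowance; without the median added the miss is 2.8 kcal/mol; this step is one of the 56 steps counted.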